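Question: in the step `CC[C:4]1=[CH:8][C@H:7](C)[O:3]1>>CC[C:4](/[CH:8]=[CH:7]/C)=[O:3]`, which bonds change between the labelled atoms, and what does each of those atoms carry on either side of the arrow?

C4 carries an ethyl group, C7 carries a methyl group and one hydrogen, and C8, bonded to both of them, carries one hydrogen. O3 carries no substituent; its two bonds go to C4 and C7, so this oxygen joins a doubly bound carbon to a saturated one. The reactant `CC[C:4]1=[CH:8][C@H:7](C)[O:3]1` is a four-membered ring of one oxygen and three carbons, with the carbon-carbon double bond C4-C8 inside the ring. C7 is its one stereocentre, drawn with a defined configuration.

The step drawn here, read from left to right, is a four-electron ring opening of a 2H-oxete.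

All four bonds of the ring change. O3-C7 breaks, and that is the one bond lost; no new bond joins atoms that were apart in the reactant. The other three bonds stay in place and change their order: O3-C4 rises to a double bond, C8-C7 rises to a double bond, and C4-C8 drops to a single bond. The ethyl group stays on C4 and the methyl group stays on C7, and no hydrogen moves: C8 and C7 each keep the one they had. Reactant and product are isomers, with one molecule on each side of the arrow.

The product `C/[CH:7]=[CH:8]/[C:4](=[O:3])CC` is an open-chain enone. Its new carbonyl group is C4 with O3, the oxygen now bound to C4 alone, and C4 bears the ethyl group and the alkene carbon C8. Its new alkene is C8-C7, drawn trans, and C7 is a stereocentre no longer.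

Counted from the reactant at its lowest located minimum; in this class one molecule passes through the saddle point; all at B3LYP-D3(BJ)/def2-SVP, geometries and harmonic frequencies too, as an ideal gas at 298.15 K and 1 atm. From electronic to Gibbs free energy a barrier adds three changes: zero-point energy, thermal enthalpy, and entropy times minus the temperature. The barrier goes from 23.6 kcal/mol in electronic energy to 20.9 kcal/mol in free energy: by -2.7 kcal/mol. By itself the entropy term is -1.0 kcal/mol: on one molecule's way to the saddle point, translation and nearly all rotation stay as they were. 212 reactions of the class are counted: their median correction is -1.9 kcal/mol, and four of five run from -2.6 kcal/mol to -1.0 kcal/mol; here it lies under that range. What to try on a further reaction of the class: take off 1.9 kcal/mol, allow a margin of 0.9 kcal/mol; at least four cases in five stayed inside that. Here: 23.6 kcal/mol less 1.9 kcal/mol leaves 21.7 kcal/mol, against 20.9 kcal/mol computed: 0.8 kcal/mol apart, inside the margin; the margin is the longer of that range's two sides from the median, so a reaction beyond the end nearer the median can still lie inside it.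

How often such an estimate holds was counted on some computed cases of the class; for further cases it may hold less often.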